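The bonds to be made and broken are named by the atom labels in `N#Cc1cc[c:5]([C:9](=O)[N:4]=[N+:8]=[N-:3])cc1>>N#Cc1cc[c:5]([N:4]=[C:9]=O)cc1.[N:8]#[N:3]`. As drawn, from left to right, this step is a Curtius rearrangement. The left side is one molecule, an acyl azide: a benzene ring whose carbon C5 bears the carbonyl carbon C9, and C9 in turn bears a chain of three nitrogens, N4, N8 and N3. In that chain N4 is doubly bonded to N8, and N8 to N3, with a formal plus charge on N8 and a formal minus charge on N3. A cyano group stands on the ring para to C5. The right side is two molecules, an aryl isocyanate and dinitrogen. One bond has to be made: C5-N4 forms, joining the ring carbon directly to the nitrogen that was bonded to C9. Two bonds have to be broken. C5-C9 breaks, which takes the carbonyl carbon off the ring, and N4-N8 breaks, which cuts N8 and N3 off the chain. N8 and N3 make up the dinitrogen, and N8-N3 rises to a triple bond, with both formal charges gone. C9-N4 rises to a double bond, and N4 now stands between C5 and C9, with C9 as the carbon of the isocyanate group.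

Everything here is at B3LYP-D3(BJ)/def2-SVP in the gas phase, the geometries and harmonic frequencies too; both reaction energies are taken between the separate, relaxed molecules of the two sides, the reactant side's energy being taken off the product side's; in this class one molecule becomes two; 298.15 K, every species an ideal gas at 1 atm. This step's reaction energy: -45.1 kcal/mol in electronic energy, -58.0 kcal/mol in free energy; the correction is -12.9 kcal/mol. One molecule ends as two, so vibration has turned into free motion: the entropy term alone comes to -11.1 kcal/mol; the rest of the correction, -1.8 kcal/mol, is zero-point energy and thermal enthalpy. Over 8,144 computed steps of every class in which one molecule becomes two (up to 24 non-hydrogen atoms), the median correction is -15.1 kcal/mol, four in five from -17.1 kcal/mol to -13.3 kcal/mol; where no class is known, take 15.1 kcal/mol off the electronic reaction energy and keep a margin of 2.0 kcal/mol. That margin comes from the steps counted, most of which lose a small molecule, and does not hold for every class: many steps that split a molecule take off about 18 kcal/mol. Among 224 counted steps of this class the median correction is -12.7 kcal/mol; -13.3 kcal/mol to -12.0 kcal/mol holds four in five; this step's own correction lies inside that range. On a further step of the class the estimate of the reaction energy in free energy is its electronic reaction energy less 12.7 kcal/mol, give or take 0.7 kcal/mol (how far that range reaches from its median); what the margin covers is the correction's spread, not the error of a reaction energy. For this step the count of molecules alone leads to -60.2 kcal/mol, the calculation to -58.0 kcal/mol: a gap of 2.2 kcal/mol, outside the count's margin of 2.0 kcal/mol. The class's rule on this step: -45.1 kcal/mol less 12.7 kcal/mol gives -57.8 kcal/mol, 0.2 kcal/mol from the computed -58.0 kcal/mol, inside the class's margin of 0.7 kcal/mol; of the two the class's rule lands nearer. On the same geometries the more reliable ωB97M-V/def2-TZVP gives this step an electronic reaction energy of -54.0 kcal/mol.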